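The forecaster pictured a bridged bicycle on seeing the structures. I take those structures exactly as drawn: `CN(C)C(=O)[C:5]1=[CH:8][C@H:2]2[CH2:3][CH2:9][C@@H:7]1[C:6](C#N)=[C:11]2C#N>>CN(C)C(=O)[c:5]1[cH:8][cH:2][c:11](C#N)[c:6](C#N)[cH:7]1.[CH2:3]=[CH2:9]`. The step drawn here, read from left to right, is a retro-Diels-Alder loss of an alkene from a bicyclooctadiene to an arene.

I read the atoms one at a time. C3 and C9 make up the saturated bridge. C3 is bonded to C2, and C9 is bonded to C7, so C2 and C7 are the bridgeheads. The other two bridges each carry a double bond: C5-C8 on one, C6-C11 on the other. The dimethylamide group stands on C5. Cyano groups stand on C6 and C11. C2 therefore has the cyano-bearing C11 on one flank and the unsubstituted C8 on the other. C7 has C5 and C6 on its flanks, each with a group on it. Two bonds break: C2-C3 and C7-C9. C3-C9 rises to a double bond, and those two carbons leave as the alkene. The ring left behind has six members.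

The forecaster reasoned that forming the arene would make the step strongly downhill. It argued that the cyano groups would weaken the framework. It expected a barrier below that of a plain bicyclic hydrocarbon. The forecaster concluded that such a downhill step would reach its transition state early. It expected the two breaking bonds to be stretched and still short of separation. The forecaster judged that the two bonds were inequivalent. It reasoned that C7 stood between two conjugating acceptors, a mistaken premise, since the groups on C5 and C6 would conjugate through the ring double bonds with a p orbital on C2, not with one on C7. From that premise it expected, probably wrongly, a developing p orbital on C7 to be better stabilized than one on C2. It expected C7-C9 to be somewhat more stretched than C2-C3.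

I stop there and open the calculation. Before any energy I fix the ground: what follows is electronic energy at ωB97X-D/def2-TZVP on geometries from B3LYP-D3(BJ)/def2-SVP in the gas phase wherever nothing else is named, with each barrier counted from the reactant at its lowest located minimum. Then I compare the two ends of the step and write down a reaction energy of 7.2 kcal/mol in electronic energy between the separate, relaxed molecules of the two sides at ωB97X-D/def2-TZVP//B3LYP-D3(BJ)/def2-SVP in the gas phase. The forecast of a strongly downhill step does not hold at this level: the step is uphill in electronic energy.

I walk the path from the reactant. The path has a single stage. Its top is a saddle point with a single imaginary frequency of 522i cm-1. For the height of that saddle point the calculation gives a barrier of 36.4 kcal/mol in electronic energy above the reactant at its lowest located minimum at ωB97X-D/def2-TZVP//B3LYP-D3(BJ)/def2-SVP in the gas phase. The blind forecast of 31.0 kcal/mol for the barrier in electronic energy above the reactant at its lowest located minimum at ωB97X-D/def2-TZVP//B3LYP-D3(BJ)/def2-SVP in the gas phase was 5.4 kcal/mol too low.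

Now the bridge bonds, one at a time. At the reactant end I read a C2-C3 distance of 1.57 Å at the reactant end of the path. The optimised saddle point has a C2-C3 distance of 2.15 Å at the transition state. The forecast of 2.20 Å for C2-C3 was 0.05 Å too long, which counts as a hit.

I go to the C7 side. At the reactant end it starts with a C7-C9 distance of 1.57 Å at the reactant end of the path. The saddle point has a C7-C9 distance of 2.08 Å at the transition state. The forecast of 2.30 Å for C7-C9 was 0.22 Å too long. C7-C9 at the transition state, 2.08 Å, is shorter than C2-C3, 2.15 Å. The forecast that C7-C9 would be the more stretched bond does not hold.

Bond orders are my second ruler. The charges are IAO charges and the bond orders are of Wiberg's kind, in the IAO basis, at B3LYP-D3(BJ)/def2-SVP. Across the breaking pair I find a C2-C3 bond order of 0.44 at the transition state and a C7-C9 bond order of 0.46. The leaving bridge carries a C9-C3 bond order of 1.44. On the C2 side of the ring I read a C2-C8 bond order of 1.22 and a C2-C11 bond order of 1.18. On the C7 side I read a C5-C7 bond order of 1.18 and a C7-C6 bond order of 1.18. Two ring bonds remain to read: a C8-C5 bond order of 1.59 and a C6-C11 bond order of 1.46.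

How far has each breaking bond come? C2-C3 has made 54% of its change in bond order, and C7-C9 has made 51% of its change in bond order. C2-C3 and C7-C9 are about equally far along at the transition state.

How is the motion shared in the imaginary mode? Of the stretching of the two breaking bonds in the imaginary mode, C2-C3 makes up 46%.

Where does all this put the saddle point? The two breaking bonds have made 53% of their change in bond order on average at the transition state. The blind forecast that the transition state would be early does not hold: the saddle point is central.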